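`[NH:3]=[CH2:1].CC(C)[C:7](C)([OH:4])[CH2:9]N`

A methyl group and an isopropyl group sit on C7 of the alcohol, an amino group sits on the neighbouring C9, and C1 and N3 of the imine carry nothing but hydrogens beyond their bond to each other: `[NH:3]=[CH2:1].CC(C)[C:7](C)([OH:4])[CH2:9]N>>N[CH2:9][CH2:1][NH2:3].CC(C)[C:7](C)=[O:4]`. The bonds that change in this step: a carbon-carbon bond forms, a hydrogen-nitrogen bond forms, a carbon-carbon bond breaks, a hydrogen-oxygen bond breaks, a carbon-oxygen single bond becomes a double bond and a carbon-nitrogen double bond becomes a single bond; the members of its class, steps that start from two molecules, drawn from a public data set and recomputed here, share this pattern. The sorting looks at the changing bonds and at which of them share an atom, at nothing beyond in the molecules; the members hold up to 10 non-hydrogen atoms.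

The imine `[CH2:1]=[NH:3]` has two heavy atoms: C1, a methylene carbon, and N3, which bears one hydrogen. The alcohol `CC(C)[C:7](C)([OH:4])[CH2:9]N` is tertiary, and it is an amine as well: C7 holds the hydroxyl oxygen O4, with H4 on it, and C9 is a methylene carbon between C7 and the amino group. C7-C9 breaks and C9-C1 forms in the same step, which takes the aminomethyl unit off the alcohol carbon and puts it on the imine carbon. O4-H4 breaks and N3-H4 forms, which carries the hydroxyl hydrogen over to the imine nitrogen. C7-O4 rises to a double bond and C1-N3 drops to a single bond. At the saddle point the reacting atoms form a ring of six atoms. The products are the diamine `N[CH2:9][CH2:1][NH2:3]`, where C1 now bears C9 and N3 bears two hydrogens, and the ketone `C[C:7](=[O:4])C(C)C`, where C7 bears the carbonyl oxygen O4 along with its methyl and isopropyl groups.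

The two barriers are taken from the separated molecules; one level serves throughout, B3LYP-D3(BJ)/def2-SVP, for geometries and harmonic frequencies too; free energies are for ideal gases at 1 atm each, 298.15 K; in this class two molecules meet at the saddle point. A Gibbs free energy of activation adds to the electronic barrier the changes in zero-point energy, thermal enthalpy and, times minus the temperature, entropy. This step has an electronic barrier of 54.5 kcal/mol; in free energy it stands at 65.4 kcal/mol: a correction of +10.9 kcal/mol. The entropy term alone comes to +13.0 kcal/mol: at the saddle point two molecules move as one unit, and free motion has turned into vibration. 129 of this class's steps give a median correction of +11.1 kcal/mol; their middle four fifths span +9.9 kcal/mol to +12.4 kcal/mol; the step told here lies inside that range. With only the electronic barrier of a further step in hand: add 11.1 kcal/mol, keep 1.3 kcal/mol as margin; at least four of five counted steps lay inside. Here: 65.6 kcal/mol by the sum, 65.4 kcal/mol by the calculation: 0.2 kcal/mol apart, inside the margin. B3LYP-D3(BJ)/def2-SVP puts this step's electronic barrier too low: on the same geometries ωB97M-V/def2-TZVP gives 68.1 kcal/mol.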